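The question is how high the barrier of the step `C[S:2]Cc1c(F)c(F)c(F)c(F)c1F.C[CH:9](C)[Br:8]>>C[S@+:2](Cc1c(F)c(F)c(F)c(F)c1F)[CH:9](C)C.[Br-:8]` stands, where its transition state lies and in what order its bonds change.

S2 is bonded to a methyl group and to a methylene group, and that methylene group carries a ring with five fluorine atoms. C9 carries two methyl groups, one hydrogen and Br8. As drawn, S2-C9 forms and C9-Br8 breaks in the same step. S2 ends up with a positive formal charge and three carbon neighbours, and Br8 ends up as a bromide anion. As drawn, from left to right, this step is a bimolecular alkylation of a sulfide by an alkyl halide to a sulfonium salt.

The forecaster reasoned that S2 would be a weakened nucleophile. The five fluorine atoms should draw density through the methylene carbon. The two methyl groups on C9 should make attack from the side opposite Br8 harder. Bromide should be a good leaving group. The forecaster expected the barrier to reflect a deactivated sulfur meeting a secondary carbon. The forecaster reasoned that C9-Br8 would change before S2-C9 because the two methyl groups would support cationic character at C9. The transition state was expected to be late. The forecaster thought the medium would keep the path in one stage, with no separate ionisation.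

The path needs its convention: unless something else is named, an energy here is an electronic energy at B3LYP-D3(BJ)/ma-def2-SVP (with p functions on hydrogen) in a conductor-like polarizable continuum model of acetonitrile, and a barrier is counted from the complex of the two partners; the geometries were optimised in that medium too. The bond orders are of Wiberg's kind, in the IAO basis and the charges are IAO charges.

On S2-C9 and C9-Br8, the calculation finds that 24% into the stretch of the path in which the bonds change, the electronic energy at B3LYP-D3(BJ)/ma-def2-SVP (with p functions on hydrogen) in a conductor-like polarizable continuum model of acetonitrile stands at 14.3 kcal/mol above the complex of the two partners; S2-C9 is 3.01 Å long (bond order 0.06), C9-Br8 is 2.48 Å long (0.63).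

Where does the transition state lie? The transition state comes at 51% of the stretch of the path in which the bonds change. On its position, the blind forecast that the transition state would be late does not hold: judged by how far the bond changes have come at the transition state, 50% on average (under 40% early, over 60% late), the transition state is central; the per cent of the stretch says where it lies on the way, which is another measure.

How high is that saddle point? The calculation gives a 25.7 kcal/mol barrier in electronic energy above the complex of the two partners at ωB97M-V/def2-TZVP//B3LYP-D3(BJ)/ma-def2-SVP (with p functions on hydrogen) in a conductor-like polarizable continuum model of acetonitrile. Beside it stands a 19.2 kcal/mol barrier in electronic energy above the complex of the two partners at B3LYP-D3(BJ)/ma-def2-SVP (with p functions on hydrogen) in a conductor-like polarizable continuum model of acetonitrile. The blind forecast of 22.0 kcal/mol for the barrier in electronic energy above the complex of the two partners at B3LYP-D3(BJ)/ma-def2-SVP (with p functions on hydrogen) in a conductor-like polarizable continuum model of acetonitrile lies 2.8 kcal/mol over the calculated value.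

Do the two bonds change together or one after the other? At the transition state, C9-Br8 is further along than S2-C9. C9-Br8 is half changed at 39% of the stretch of the path in which the bonds change, and S2-C9 is half changed at 64% of that stretch. On the sequence, the blind forecast that C9-Br8 would change before S2-C9 along the path holds: along the path S2-C9 lags behind C9-Br8. The forecast that the path would run in one stage holds: along the path the bonds change in one stage.

Next come S2-C9 and C9-Br8 on the other side of the transition state: 74% into the stretch of the path in which the bonds change, the electronic energy at B3LYP-D3(BJ)/ma-def2-SVP (with p functions on hydrogen) in a conductor-like polarizable continuum model of acetonitrile stands at 15.6 kcal/mol above the complex of the two partners; S2-C9 is 2.38 Å long (bond order 0.58), C9-Br8 is 3.03 Å long (0.09).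

The point at 74% of that stretch is not the path's end: its energy stands 18.6 kcal/mol above the minimum at the product end of the path. The step has a reaction energy in electronic energy between the minima at the two ends of the path at B3LYP-D3(BJ)/ma-def2-SVP (with p functions on hydrogen) in a conductor-like polarizable continuum model of acetonitrile that comes to -3.0 kcal/mol.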